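`C[C@@H:7]1[CH:8]=[C:6](Oc2ccccc2)[CH2:4][S:5]1(=O)=O>>C/[CH:7]=[CH:8]/[C:6](Oc1ccccc1)=[CH2:4].O=[S:5]=O`

`CC(=O)OC[C:6]1=[CH:8][C@H:7](C)[S:5](=O)(=O)[CH2:4]1>>CC(=O)OC[C:6](/[CH:8]=[CH:7]/C)=[CH2:4].O=[S:5]=O`

The two reactions shown share their class: either one, taken from left to right as drawn, is a cheletropic loss of sulfur dioxide from a 3-sulfolene to a diene.

The single change in constitution between the two structures is the group on C6: a phenoxy group in the phenoxy member, an acetoxymethyl group in the acetoxymethyl member. The phenoxy group is attached to C6 through its oxygen atom, which also carries a phenyl ring. The acetoxymethyl group is attached through a methylene carbon, which carries the oxygen atom of an acetate ester.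

On the left-hand side of each reaction stands one molecule, a five-membered ring of S5, C4, C6, C8 and C7. S5 carries two oxygen atoms, C7 carries a methyl group, and C8-C6 is the double bond of the ring. On the right-hand side stand two molecules: sulfur dioxide, which holds S5, and an open chain of C4, C6, C8 and C7.

In both reactions C7-S5 and C4-S5 break. C7-C8 rises to a double bond, C6-C4 rises to a double bond, and C8-C6 drops to a single bond.

The changed group sits directly on C6 on both sides, and C6 is an atom whose bonds change. On the left, C6 is a ring carbon bonded to C4, which is an end of a breaking bond, and to C8. On the right, it is an inner carbon of the chain. C6 itself holds neither of the two breaking bonds.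

The four numbers rest on the structures optimised at B3LYP-D3(BJ)/def2-SVP, on which the harmonic frequencies are computed at the same level; a reaction energy is, for both members, the difference between the separate, relaxed molecules of the two sides, left-hand side subtracted from right-hand side; what is compared throughout is the reaction energy at B3LYP-D3(BJ)/def2-SVP in the gas phase; which member has the lower, that is the more negative, reaction energy is said only for differences above 1.0 kcal/mol; each free energy is that of ideal gases at 1 atm and 298.15 K; one molecule ends as two in both reactions: translation and rotation are gained at the cost of vibration, a gain of entropy that the free energy counts and the electronic energy does not.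

In electronic energy, 7.7 kcal/mol is computed as the reaction energy of the phenoxy member, 8.8 kcal/mol as that of the acetoxymethyl member, so that the phenoxy member lies 1.1 kcal/mol lower.

In free energy the reaction energy of the phenoxy member is -10.5 kcal/mol and that of the acetoxymethyl member -7.4 kcal/mol; the phenoxy member's reaction energy is the lower of the two, by 3.1 kcal/mol.

The difference, the acetoxymethyl member's reaction energy less the phenoxy member's, is itself a reaction energy: that of a formal exchange, the acetoxymethyl member's reaction run forwards and the phenoxy member's run backwards.

The step from electronic energy to free energy changes the reaction energy of the phenoxy member by -18.2 kcal/mol and that of the acetoxymethyl member by -16.2 kcal/mol; that takes the difference from +1.1 kcal/mol to +3.1 kcal/mol: a change of 2.0 kcal/mol.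

For 365 pairs from 285 reactions of the class, signs aside, the median is 16.4 kcal/mol for a reaction energy's shift and 0.4 kcal/mol for a difference's change, and 0.8 kcal/mol bounds the change in eight pairs out of ten; 269 pairs can be ranked in electronic energy, and in free energy the ranking is unchanged in 248, reversed in none and lost, as too close, in 21; this pair was itself counted.

For a pair of the class that was not counted, take the difference in free energy to be its value in electronic energy: within 0.8 kcal/mol of that value eight times out of ten; in 248 of the 269 ranked pairs the lower member stays the same; the 0.4 kcal/mol of a difference compares with 16.4 kcal/mol for a reaction energy on its own: at least double; the counts compare one setting with the other and give no verdict on the harmonic treatment.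

This pair: a change of 2.0 kcal/mol in the difference, outside the 0.8 kcal/mol that covers eight pairs in ten; the ranking is the same both times: the phenoxy member lies lower in electronic energy and in free energy.

How often such an estimate holds was counted on some computed cases of the class; for further cases it may hold less often.

On the same geometries the more reliable ωB97M-V/def2-TZVP gives electronic reaction energies of +15.6 kcal/mol for the phenoxy member and +17.7 kcal/mol for the acetoxymethyl member.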